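`CC(C)(C1OCCO1)[C:1]#[CH:7].C[S:2][OH:6]`

Which bonds have to be made and which broken? You can read C1-H6, C7-S2 and O6-H6 off the labels of the step: `CC(C)(C1OCCO1)[C:1]#[CH:7].C[S:2][OH:6]>>CC(C)(C1OCCO1)/[CH:1]=[CH:7]/[S@:2](C)=[O:6]`.

The step drawn here, read from left to right, is a syn addition of a sulfenic acid to an alkyne over five centres, giving the vinyl sulfoxide.

What do you have on the left? The first molecule is the alkyne `[CH:7]#[C:1]C(C)(C)C1OCCO1`, and it is terminal: C7 is the end carbon, with a hydrogen on it, and C1 is the inner carbon. Its substituent is a carbon bearing two methyl groups and a five-membered ring with two oxygen atoms. The second molecule is the sulfenic acid `C[S:2][OH:6]`, a methyl sulfur whose S2 is joined to the oxygen O6, and O6 carries H6.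

And on the right? You find one molecule, the vinyl sulfoxide `C[S@:2](=[O:6])/[CH:7]=[CH:1]/C(C)(C)C1OCCO1`. Which bonds are gone? Only O6-H6 breaks. Which are new? C1-H6 forms, placing H6 on the inner carbon, and C7-S2 forms, joining the end carbon to sulfur. C1-C7 is drawn triple on the left and double on the right. The sulfur-oxygen link is drawn single in the acid and double in the sulfoxide. How does the new double bond look as drawn? It is trans: S2 on C7 lies opposite the substituent on C1, and on the same side as H6. S2 is drawn as a stereocentre, with one configuration.

In this class two molecules become one; each reaction energy is the difference between the separate, relaxed molecules of the two sides: what the product side has, less what the reactant side has; energies, geometries and harmonic frequencies alike come from B3LYP-D3(BJ)/def2-SVP, gas phase; free energies are for ideal gases at 298.15 K, each species at 1 atm.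

A correction of +16.0 kcal/mol leads from this step's reaction energy of -28.2 kcal/mol in electronic energy to -12.2 kcal/mol in free energy.

Two molecules end as one, so free motion has turned into vibration: the entropy term alone comes to +13.8 kcal/mol; beside the entropy term stands +2.2 kcal/mol of zero-point energy and thermal enthalpy.

Taking every class together, over 22,021 computed steps in which two molecules become one, none larger than 28 non-hydrogen atoms, the median of the corrections is +18.1 kcal/mol and four in five fall between +16.1 kcal/mol and +19.7 kcal/mol; where no class is known, add 18.1 kcal/mol to the electronic reaction energy and keep a margin of 2.0 kcal/mol. The margin is too narrow for some kinds of joining, though, whose correction is only about 15 kcal/mol.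

Set apart as this class, 289 counted steps show a median correction of +15.2 kcal/mol, with +14.0 kcal/mol to +16.5 kcal/mol for four in five; the step told here stands inside that range.

The finer rule puts the reaction energy in free energy of a further step of the class at its electronic reaction energy plus 15.2 kcal/mol, margin 1.3 kcal/mol, that range's farthest reach from its median; a margin here is on the correction alone, not on the reaction energy's own accuracy.

The coarser rule, worked on this step, gives -10.1 kcal/mol where the calculation has -12.2 kcal/mol: 2.1 kcal/mol apart, outside the coarser rule's margin of 2.0 kcal/mol.

Worked with the class's median, -28.2 kcal/mol plus 15.2 kcal/mol comes to -13.0 kcal/mol, 0.8 kcal/mol from the computed -12.2 kcal/mol, inside the class's margin of 1.3 kcal/mol; here the class's rule comes nearer.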